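On seeing `c12c(NC(N[C@]1([CH:8]1CC1)C#Cc1ccncc1)=O)ccc(c2)Cl.C1(=O)[N:5]([O:3])C(=O)c2ccccc12>>c1(ccncc1)C#C[C@]1(NC(=O)Nc2c1cc(cc2)Cl)[C:8]1CC1.C1([N:5]([OH:3])C(=O)c2ccccc21)=O`, the forecaster thought first of a fairly weak new oxygen-hydrogen bond set against an unusually strong old bond at C8.

In kind, the step is a hydrogen atom transfer to the phthalimide N-oxyl radical.

How unfavourable should this transfer be? The forecaster reasoned that the oxygen-hydrogen bond of the hydroxy imide would be weak for such a bond, because the oxyl radical would be stabilised by delocalisation onto nitrogen and the electron-poor imide. The forecaster judged the bond at C8 to be strong, because the three-membered ring would give it high s character. It reasoned that the resulting radical would be a bent centre with only weak stabilisation. The forecaster argued that the alkynyl group and the urea nitrogen could not conjugate directly with C8. The step should therefore be clearly unfavourable.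

How high should the barrier be? An electrophilic oxyl radical attacking a strong, rather unactivated bond should face a barrier that exceeds the reaction energy by a reasonable margin. The forecaster expected only modest polar stabilisation of the transition state. It reasoned that attractive contacts between the partners would have to be partly given up.

What should the transition state look like? An unfavourable transfer should have a late transition state, with the hydrogen closer to its new partner. The forecaster expected C8-H8 to be considerably stretched and the forming H8-O3 to be short.

Now the calculation. Throughout, gas-phase electronic energy is meant, counted from the complex of the two partners. Behind the energies and geometries stands the neural network potential OrbMol v2. The potential aims to copy ωB97M-V with def2-TZVPD. A small network taught on like steps at the potential's target DFT level adjusted the electronic energies and left the geometries unchanged.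

For the energy of the transfer itself, the calculation finds a 24.5 kcal/mol reaction energy, between the two end minima, the products staying together as one complex. The climb comes out as a barrier of 28.6 kcal/mol. The blind guess of 25.0 kcal/mol for the barrier ended up 3.6 kcal/mol too low. Only one starting arrangement and conformer of the partners was followed.

What happens on the carbon side? The computed geometries have C8-H8 of length 1.08 Å at the path's reactant end and C8-H8 at 1.36 Å at the transition state. The guess of 1.36 Å for C8-H8 was right to the printed digit.

The oxygen O3 is bonded to N5, and the optimised structures have an N5-O3 length of 1.25 Å at the reactant end of the path, N5-O3 at 1.33 Å at the saddle point and N5-O3 at 1.36 Å at the product end.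

And the bond that forms? Its two computed values are H8-O3 at 0.98 Å at the product end of the path and H8-O3 at 1.14 Å at the saddle point. The forecast of 1.17 Å for H8-O3 turned out 0.03 Å too long. The electronic energies include no zero-point energy, and a hydrogen moves in this step.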